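The forecaster thought of a dipolar cycloaddition at the sight of the two structures. Partner A is `[NH:4]=[NH+:8][NH-:7]`, which bears N4, N7 and N8, and partner B is `[CH2:1]=[CH:3]C(=O)OC`, which bears C1 and C3. The drawing shows a chain of three nitrogens with N8 in the middle and N4 and N7 at its ends. C1 is the bare end of the carbon-carbon double bond, and C3 is the end that bears the ester group. N4-C1 and N7-C3 form in this step, and the product is a five-membered ring. N4-N8 drops to a single bond, and C1-C3 drops to a single bond too.

Which ends of the two molecules should bind most strongly at the saddle point? The forecaster reasoned that partner A would be very rich in electrons. It expected the ester group to draw density out of the double bond of partner B. The main contact should then be between the highest occupied orbital of partner A and the lowest empty orbital of partner B. The forecaster argued that the ester group would pull one lobe of that empty orbital toward itself. The larger lobe should therefore sit on C1. The forecaster concluded that the bond to C1 would be further along than the bond to C3. N4-C1 should thus be the shorter of the two forming bonds at the transition state.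

What should the climb and the position of the transition state look like? The forecaster judged that two strong new bonds would form at the cost of two weak ones. It expected a strongly exothermic step and a small gap between the two orbitals. From these two points the forecaster inferred its figure for the barrier. It concluded that the transition state would be early. Both forming bonds should still be long there, and both molecules should be only mildly distorted.

How high is the climb in the calculation? Energies are given in electronic energy at ωB97X-D/def2-TZVP//B3LYP-D3(BJ)/def2-SVP in the gas phase, unless something else is named, and a barrier is counted from the separated molecules. The path computed for this step runs through the exo saddle point. For the whole step the calculation finds a -37.0 kcal/mol reaction energy in electronic energy between the separate, relaxed molecules of the two sides at ωB97X-D/def2-TZVP//B3LYP-D3(BJ)/def2-SVP in the gas phase. The way there leads over an 11.8 kcal/mol barrier in electronic energy above the separated molecules at ωB97X-D/def2-TZVP//B3LYP-D3(BJ)/def2-SVP in the gas phase. The blind forecast of 14.0 kcal/mol for the barrier in electronic energy above the separated molecules at ωB97X-D/def2-TZVP//B3LYP-D3(BJ)/def2-SVP in the gas phase was 2.2 kcal/mol too high.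

What lies between the two ends of the path? The path runs in one stage. That leaves the geometry of its one saddle point, taken bond by bond.

How long is the bond to C1? The path ends with N4-C1 at 1.46 Å at the product end of the path. The optimised structure has N4-C1 at 1.92 Å at the transition state. The forecast of 2.15 Å for N4-C1 was 0.23 Å too long.

And the bond to C3? Here the path ends with N7-C3 at 1.47 Å at the product end of the path. The same optimised structure has N7-C3 at 2.37 Å at the transition state. The forecast of 2.35 Å for N7-C3 was 0.02 Å too short, which counts as a hit.

How much charge passes between the molecules on the way up? The charges are IAO charges and the bond orders are of Wiberg's kind, in the IAO basis, at B3LYP-D3(BJ)/def2-SVP. Partner A has given up 0.12 e of charge at the transition state, and partner B has taken up 0.12 e of charge at the transition state. On the nitrogen ends the calculation has -0.49 e on N4 at the reactant end of the path and -0.36 e on N4 at the transition state. The other nitrogen end carries -0.47 e on N7 at the reactant end of the path and -0.36 e on N7 at the transition state.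

How far have the bonds themselves come? The two new bonds show a bond order of 0.53 for N4-C1 and a bond order of 0.32 for N7-C3. The three bonds of the old framework show a bond order of 1.25 for N4-N8, a bond order of 1.40 for C1-C3 and a bond order of 1.40 for N8-N7. N4-C1 has made 52% of its change in bond order, and N7-C3 has made 32% of its change in bond order. On average the two forming bonds stand at 42% of their change in bond order, with a synchronicity of 0.76 at the transition state. On the place of this structure along the path, the blind forecast that the transition state would be early does not hold: this is a central transition state.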